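Where on the path from left to right does the saddle point of `N#Cc1ccc([C:9]2=[CH:4][C@H:3]3O[C@@H:2]2[CH:7]=[CH:8]3)cc1>>N#Cc1ccc(-[c:9]2[cH:4][cH:3]o[cH:2]2)cc1.[CH:8]#[CH:7]` lie, and where does that stand among steps of its kind?

Start with the bonds that have to go. C3-C8 breaks and C2-C7 breaks, and these two are the only bonds lost outright; no new bond forms between atoms that were apart. The step drawn here, read from left to right, is a retro-Diels-Alder loss of an alkyne from a 7-oxanorbornadiene to a furan.

Now read the reactant, `N#Cc1ccc([C:9]2=[CH:4][C@@H:3]3[CH:8]=[CH:7][C@H:2]2O3)cc1`, atom by atom. C2 and C3 are the bridgeheads of its bicyclic skeleton, and each carries one hydrogen. An oxygen bridges them directly, bonded to both C2 and C3. Another bridge runs from C2 through C9 and C4 to C3, with a double bond between C9 and C4. The remaining bridge runs from C2 through C7 and C8 to C3, with a double bond between C7 and C8. Both C7 and C8 carry one hydrogen and nothing else, and this bridge is the unit that leaves.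

The substituent stands on the other carbon bridge. C9 bears a benzene ring with a cyano group para to the point of attachment, and C4 bears one hydrogen. C9 is bonded to C2, so the aryl group stands next to that bridgehead, while C3 has C4 and its hydrogen as a neighbour. As drawn, then, the two breaking bonds differ: C2-C7 starts from the bridgehead beside the aryl-bearing carbon, and C3-C8 starts from the bridgehead beside the carbon with a hydrogen.

The other bonds of the step lie within the two products. C7-C8 rises to a triple bond, and these two atoms leave as the alkyne `C#C`. In the remaining ring, C3-C4 rises to a double bond, C9-C2 rises to a double bond, and C4-C9 drops to a single bond. The oxygen stays bonded to C2 and to C3, and the aryl group stays on C9. The result is `N#Cc1ccc(-[c:9]2[cH:4][cH:3]o[cH:2]2)cc1`, a furan whose ring holds the oxygen, C2, C3, C4 and C9. No bond of the aryl group stands among those that change.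

How far have C3-C8 and C2-C7 come at the saddle point?

Energies are electronic, at B3LYP-D3(BJ)/def2-SVP in the gas phase, counted from the minimum at the reactant end of the path; how far a bond has come means the share made of its change in Wiberg bond order between the path's two ends. 36.8 kcal/mol up to the saddle point, +11.5 kcal/mol from end to end of the path. The saddle point in numbers: C3-C8 2.24 Å (bond order 0.36) and C2-C7 2.09 Å (bond order 0.42). At the saddle point the two breaking bonds have come 60% of their way on the mean; its class, 90 steps computed alike, has a median of 60%, with eight of ten from 59% to 62%: this step lies at that median. Halved at the median of their reaction energies, +11.2 kcal/mol, these steps show a median of 60% at the saddle points of the less uphill half and of 61% in the other half: in this class the two halves do not part clearly; this step is of the more uphill half. Taken class by class, 87 classes computed alike: the classes' saddle points lie at a median of 27% in the third with the most downhill median reaction energies (-107.9 kcal/mol to -31.5 kcal/mol), 39% in the middle third, 51% in the third at the uphill end (-9.5 kcal/mol to +39.7 kcal/mol); this step's class, at +11.2 kcal/mol, belongs to the last third; for related steps textbooks know this direction, the more downhill the earlier the saddle point, as the Hammond postulate.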